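`[CH3:1][OH:4].COC[C:3](C1CCC1)=[O:7]>>[CH2:1]=[O:4].COC[C@@H:3](C1CCC1)[OH:7]`

`[CH3:1][OH:4].COC[C:3](CC(C)C)=[O:7]>>[CH2:1]=[O:4].COC[C@H:3](CC(C)C)[OH:7]`

Each of the two reactions drawn here, read from left to right, is an uncatalysed transfer of two hydrogens from an alcohol to a carbonyl group.

The cyclobutyl member and the isobutyl member share one alcohol, methanol, and one set of reacting atoms. In methanol, C1 is the carbon, bearing H1, and O4 is the oxygen, bearing H4. The second molecule in each reaction is a ketone with C3 as its carbonyl carbon and O7 as its carbonyl oxygen, and C3 also carries a methoxymethyl group in both members. Two bonds form, H1-C3 and H4-O7, and two bonds break, H1-C1 and O4-H4, so that H1 passes from carbon to carbon and H4 from oxygen to oxygen. C1-O4 rises to a double bond, and C3-O7 drops to a single bond. The one group that is changed is the remaining substituent on C3, which stands directly on an atom that gains a bond. In the cyclobutyl member that substituent is a four-membered carbon ring, joined through one of its ring carbons. In the isobutyl member it is a branched chain, joined through its methylene carbon. The products are formaldehyde, from methanol, and a secondary alcohol, from the ketone, with C3 drawn as a stereocentre of one configuration in each member.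

A barrier means, for both members, the height above the separated molecules; all barriers here come from one level, B3LYP-D3(BJ)/def2-SVP, in the gas phase; one set of geometries, from B3LYP-D3(BJ)/def2-SVP, serves both kinds of energy, and the harmonic frequencies come from there too; a gap is called only where it is larger than 1.0 kcal/mol; the free energies are for 298.15 K, each molecule taken as an ideal gas at 1 atm; the free energy, unlike the electronic energy, counts that two separate molecules give up free motion to reach one saddle point. For the cyclobutyl member the barrier in electronic energy is 20.6 kcal/mol, for the isobutyl member it is 22.3 kcal/mol; between the two lies a gap of 1.7 kcal/mol, the cyclobutyl member being the lower. In free energy one finds a barrier of 30.8 kcal/mol for the cyclobutyl member and of 32.2 kcal/mol for the isobutyl member: the two lie 1.4 kcal/mol apart, and the cyclobutyl member has the lower barrier. From electronic energy to free energy the cyclobutyl member's barrier moves by +10.2 kcal/mol and the isobutyl member's by +9.9 kcal/mol; the gap between the two, counted as the isobutyl member's barrier less the cyclobutyl member's, changes from +1.7 kcal/mol to +1.4 kcal/mol, by 0.3 kcal/mol. Taking the counted pairs of the class together, 257 pairs of 234 reactions, by size, the median move is 9.8 kcal/mol for a barrier and 0.5 kcal/mol for a gap, and eight gaps of ten move by 0.9 kcal/mol or less; 139 of the pairs have a gap that is called in electronic energy: in free energy the order is kept in 113 of these, turned round in none and too close to call in 26; this pair is one of those counted. If a further pair of this class is in question, the gap in free energy is estimated as the gap in electronic energy, plus or minus 0.9 kcal/mol in eight cases of ten; against a gap's 0.5 kcal/mol, a barrier's own median move is 9.8 kcal/mol: twice as much or more; these numbers are on the change of the kind of energy alone, not on how true the harmonic treatment is. Worked on this pair: a move of 0.3 kcal/mol, within the allowance of 0.9 kcal/mol; the cyclobutyl member has the lower barrier in electronic energy and in free energy alike: the order holds.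

How often such an estimate holds was counted on some computed cases of the class; for further cases it may hold less often.

Outside that comparison, on the same geometries, the more reliable ωB97M-V/def2-TZVP gives electronic barriers of 29.9 kcal/mol for the cyclobutyl member and 31.3 kcal/mol for the isobutyl member.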